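A student asks: how much does the barrier of `CC/[CH:2]=[N+:1](/C)[O-:9].CC/[CH:5]=[CH:8]/C>>CC[C@@H:2]1[N:1](C)[O:9][C@H:5](CC)[C@H:8]1C` depend on the level of theory?

Let's start with the bonds. C2-C8 and O9-C5 form, C2-N1 drops to a single bond, and C8-C5 drops to a single bond. The step drawn here, read from left to right, is a 1,3-dipolar cycloaddition of a nitrone to an alkene. Now read the left side atom by atom. C2 carries an ethyl group and a double bond to N1; N1 carries a methyl group and the formal positive charge; O9, bonded to N1, carries the formal negative charge. In the alkene, C5 carries an ethyl group and C8 a methyl group. On the right, C2, N1, O9, C5 and C8 make up a ring of five atoms, and each of those groups stays on its original atom.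

Between the two sides lies a saddle point, whose reacting atoms form a ring of five atoms and whose shape is endo. That saddle point and the minima on both sides were optimised at B3LYP-D3(BJ)/def2-SVP, and every other level here is a single point on those geometries. Three questions are open. What does each of those levels do to the barrier? How high is the barrier at each of them? And what becomes of the reaction energy? Here the level is B3LYP-D3(BJ)/def2-SVP in the gas phase, energies are told in electronic energy and a barrier is measured from the separated molecules, save where something else is named.

Begin with a change of basis set alone: set against B3LYP-D3(BJ)/def2-SVP, B3LYP-D3(BJ)/6-31G(d)//B3LYP-D3(BJ)/def2-SVP moves the barrier, counted from the separated molecules, by 0.3 kcal/mol: the two values count as about the same; both barriers are in electronic energy in the gas phase. Next comes a new functional on that same basis set: set against B3LYP-D3(BJ)/def2-SVP, M06-2X/6-31G(d)//B3LYP-D3(BJ)/def2-SVP raises the barrier, counted from the separated molecules, by 1.9 kcal/mol; both barriers are in electronic energy in the gas phase. Then we return to the original basis set with another functional: set against B3LYP-D3(BJ)/def2-SVP, PBE0-D3(BJ)/def2-SVP//B3LYP-D3(BJ)/def2-SVP moves the barrier, counted from the separated molecules, by 0.8 kcal/mol: the two values count as about the same; both barriers are in electronic energy in the gas phase. Two levels remain, and for the first of them, set against B3LYP-D3(BJ)/def2-SVP, ωB97M-V/def2-TZVP//B3LYP-D3(BJ)/def2-SVP raises the barrier, counted from the separated molecules, by 5.5 kcal/mol; both barriers are in electronic energy in the gas phase. For the second, set against B3LYP-D3(BJ)/def2-SVP, ωB97X-D/6-311+G(d,p)//B3LYP-D3(BJ)/def2-SVP raises the barrier, counted from the separated molecules, by 5.1 kcal/mol; both barriers are in electronic energy in the gas phase.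

With the shifts told, the barriers themselves come in the same order of levels. Level after level on the same structures (the saddle point and the minima on both sides, from B3LYP-D3(BJ)/def2-SVP), the barrier in electronic energy above the separated molecules in the gas phase reads 10.8 kcal/mol at B3LYP-D3(BJ)/def2-SVP, 10.5 kcal/mol at B3LYP-D3(BJ)/6-31G(d), 12.7 kcal/mol at M06-2X/6-31G(d), 10.0 kcal/mol at PBE0-D3(BJ)/def2-SVP, 16.3 kcal/mol at ωB97M-V/def2-TZVP and 15.9 kcal/mol at ωB97X-D/6-311+G(d,p).

Now the two ends of the path, again level by level. We begin with a reaction energy of -29.5 kcal/mol in electronic energy between the separate, relaxed molecules of the two sides at B3LYP-D3(BJ)/def2-SVP in the gas phase. The next entry is a reaction energy of -30.9 kcal/mol in electronic energy between the separate, relaxed molecules of the two sides at B3LYP-D3(BJ)/6-31G(d)//B3LYP-D3(BJ)/def2-SVP in the gas phase. Then comes a reaction energy of -39.5 kcal/mol in electronic energy between the separate, relaxed molecules of the two sides at M06-2X/6-31G(d)//B3LYP-D3(BJ)/def2-SVP in the gas phase. After that stands a reaction energy of -36.4 kcal/mol in electronic energy between the separate, relaxed molecules of the two sides at PBE0-D3(BJ)/def2-SVP//B3LYP-D3(BJ)/def2-SVP in the gas phase. The calculation continues with a reaction energy of -33.5 kcal/mol in electronic energy between the separate, relaxed molecules of the two sides at ωB97M-V/def2-TZVP//B3LYP-D3(BJ)/def2-SVP in the gas phase. The final entry is a reaction energy of -31.8 kcal/mol in electronic energy between the separate, relaxed molecules of the two sides at ωB97X-D/6-311+G(d,p)//B3LYP-D3(BJ)/def2-SVP in the gas phase.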